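Start with the groups on the reacting atoms, as drawn: `C[C:8](C#N)=[N+:1]=[N-:4].CS(=O)(=O)[C:7]#[N:5]>>CS(=O)(=O)[C:7]1=[N:5][N:4]=[N:1][C@:8]1(C)C#N`. In the diazo compound `C[C:8](C#N)=[N+:1]=[N-:4]`, C8 carries a methyl group and a cyano group and is double-bonded to N1. N1 bears the formal plus charge and is double-bonded to the terminal N4, which bears the formal minus charge. In the partner `CS(=O)(=O)[C:7]#[N:5]`, C7 is triple-bonded to N5 and carries a methylsulfonyl group through its sulfur, and that sulfur also holds two oxygens and a methyl group. Neither C8 nor C7 carries a hydrogen.

As drawn, from left to right, this step is a 1,3-dipolar cycloaddition of a diazo compound to a nitrile.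

Two bonds form. C8-C7 joins the diazo carbon to the carbon of the sulfonyl nitrile, and N4-N5 joins the terminal nitrogen of the diazo unit to the nitrogen of that nitrile. C8-N1 drops to a single bond. C7-N5, a triple bond in the reactant, is a double bond in the product. N1-N4 is drawn double on both sides of the arrow. The cyano group on C8 is a spectator as drawn: its carbon-nitrogen triple bond stands unchanged in the product, and so do the bonds of the methyl group and of the methylsulfonyl group. At the saddle point the reacting atoms C8, N1, N4, N5 and C7 form a ring of five atoms.

New in the product `C[C@:8]1(C#N)[N:1]=[N:4][N:5]=[C:7]1S(C)(=O)=O` is a ring of five atoms, three nitrogens and two carbons, with its three nitrogens in a row between C7 and C8. C8 now bears four single bonds, to the methyl group, the cyano group, N1 and C7, and it is drawn with a defined configuration. The formal charges of the diazo unit are gone.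

Both barriers are electronic energies in the gas phase, counted from the separated molecules, on geometries from B3LYP-D3(BJ)/def2-SVP. The barrier of this step: 13.1 kcal/mol at M06-2X/def2-TZVP; 11.5 kcal/mol at ωB97M-V/def2-TZVP; the move, -1.6 kcal/mol. The 44 steps of its class computed alike show -1.7 kcal/mol in the median for that change, eight of ten between -2.8 kcal/mol and -1.0 kcal/mol: this step lies inside that span. For a next step of this class computed alike: add the class's median to the barrier at M06-2X/def2-TZVP and allow for 1.1 kcal/mol: in eight of ten or more of these steps the sum lay that near the barrier at ωB97M-V/def2-TZVP. This step's own sum, 11.4 kcal/mol, misses its barrier at ωB97M-V/def2-TZVP by 0.1 kcal/mol: within the allowance; taken as it is, the barrier at M06-2X/def2-TZVP misses that at ωB97M-V/def2-TZVP by 1.6 kcal/mol; this step is one of the 44 steps counted.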